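`C[n:5]1[n:4][n:7][c:8](-c2ccc(-c3ccoc3)cc2)[n:9]1`

Groups on the reacting atoms: N5 carries a methyl group, C8 carries a benzene ring, and N4, N7 and N9 carry nothing outside the ring. That benzene ring has a furan ring para to C8, attached through a furan carbon that is not bonded to the furan oxygen. The reactant with its labels is `C[n:5]1[n:4][n:7][c:8](-c2ccc(-c3ccoc3)cc2)[n:9]1`. The whole step as drawn: `C[n:5]1[n:4][n:7][c:8](-c2ccc(-c3ccoc3)cc2)[n:9]1>>C[N-:5][N+:9]#[C:8]c1ccc(-c2ccoc2)cc1.[N:4]#[N:7]`. The step drawn here, read from left to right, is a loss of dinitrogen from a 2-substituted tetrazole to a nitrile imine.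

Walking the ring once: N5 is bonded to N4 and N9, N4 to N7, N7 to C8, and C8 to N9, which makes five ring atoms, four of them nitrogen. The methyl-bearing nitrogen has nitrogen on both sides, and the carbon lies between N7 and N9. No formal charge is drawn anywhere on the reactant.

The product side has two molecules. One is dinitrogen, `[N:4]#[N:7]`, built from N4 and N7, with a triple bond drawn between them. The other is the open chain `C[N-:5][N+:9]#[C:8]c1ccc(-c2ccoc2)cc1`, where N5 has two neighbours, the methyl carbon and N9, and bears a formal negative charge. N9 bears a formal positive charge and is drawn with a triple bond to C8. C8 has two neighbours, N9 and the benzene carbon.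

Two ring bonds are gone: C8-N7 and N5-N4. The drawing has no new bond between atoms that were unbonded in the reactant.

A reaction energy is the difference between the separate, relaxed molecules of the two sides; the energies are electronic, in the gas phase; both levels are run on one set of geometries, from B3LYP-D3(BJ)/def2-SVP. For this step the calculation gives a reaction energy of 28.0 kcal/mol at B3LYP-D3(BJ)/def2-SVP and of 20.5 kcal/mol at B3LYP-D3(BJ)/def2-TZVP; the shift is -7.5 kcal/mol. In this class, with 274 steps counted, the shift has a median of -7.1 kcal/mol, eight of ten from -7.6 kcal/mol to -6.4 kcal/mol; among those counted, this step lies inside that span. On a further step of the class, the reaction energy at B3LYP-D3(BJ)/def2-TZVP is estimated as the one at B3LYP-D3(BJ)/def2-SVP less 7.1 kcal/mol, give or take 0.7 kcal/mol (how far the span above reaches from its median); such a margin covers the move from one level to the other and says nothing of the error left at the second. This step by the rule: 28.0 kcal/mol less 7.1 kcal/mol comes to 20.9 kcal/mol, where B3LYP-D3(BJ)/def2-TZVP gives 20.5 kcal/mol; the difference, 0.4 kcal/mol, is inside the margin.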